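`C[Si](C)(C)O[C:2]1=[CH:1][C:9](=O)[C@@H:4]1C>>C[Si](C)(C)O/[C:2](=[CH:4]/C)[CH:1]=[C:9]=O`

`C[C@@H:4]1[C:9](=O)[CH:1]=[C:2]1c1c(F)c(F)c(F)c(F)c1F>>C/[CH:4]=[C:2](/c1c(F)c(F)c(F)c(F)c1F)[CH:1]=[C:9]=O`

The two reactions shown share their class: either one, taken from left to right as drawn, is an electrocyclic ring opening of a cyclobutenone to a vinylketene.

The single change between the two structures lies on C2: the trimethylsiloxy member carries a trimethylsiloxy group there, attached through its oxygen, and the pentafluorophenyl member carries a pentafluorophenyl group, attached through a carbon of the aromatic ring. On the left-hand side of each reaction stands a four-membered carbocycle of C1, C2, C4 and C9, with a double bond between C1 and C2, a carbonyl oxygen on C9 and a methyl group on C4. C4 is a stereocentre there. On the right-hand side of each reaction stands an open chain running C4, C2, C1, C9, with the methyl group on C4 at one end and the oxygen on C9 at the other. The changes are the same in both members. C9-C4 breaks, and with it the four-membered ring is gone. C1-C2 drops to a single bond. C2-C4 rises to a double bond. C9-C1 rises to a double bond, and C9 then bears two double bonds, one to C1 and one to its oxygen. C4 is no longer a stereocentre on the right-hand side. The changed group sits on C2 on both sides, so it stands on an atom whose bonds change, next to C1 and next to C4, one end of the broken bond.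

Either member's reaction energy is a difference between the reactant and the product, each at its lowest located minimum: right-hand side less left-hand side; a difference of 1.0 kcal/mol or less is too close to call; above that, the lower reaction energy is the more negative or less positive one; the reaction energies compared are electronic ones, for the gas phase; the four numbers rest on the structures optimised at B3LYP-D3(BJ)/def2-SVP.

At M06-2X/def2-TZVP the reaction energy of the trimethylsiloxy member is 1.6 kcal/mol and that of the pentafluorophenyl member -0.6 kcal/mol; the difference comes to 2.2 kcal/mol, and the lower value belongs to the pentafluorophenyl member.

The reaction energies at ωB97M-V/def2-TZVP are 4.1 kcal/mol (the trimethylsiloxy member) and 1.3 kcal/mol (the pentafluorophenyl member), so that the pentafluorophenyl member lies 2.8 kcal/mol lower.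

Run the pentafluorophenyl member's reaction forwards and the trimethylsiloxy member's backwards, on paper: the energy of that exchange is the pentafluorophenyl member's reaction energy less the trimethylsiloxy member's.

The shifts from M06-2X/def2-TZVP to ωB97M-V/def2-TZVP are +2.5 kcal/mol (the trimethylsiloxy member) and +1.9 kcal/mol (the pentafluorophenyl member); the difference reads -2.2 kcal/mol at M06-2X/def2-TZVP and -2.8 kcal/mol at ωB97M-V/def2-TZVP and so changes by 0.6 kcal/mol.

Within the class (350 counted pairs from 307 reactions), one reaction energy shifts by 2.4 kcal/mol and a pair's difference by 0.3 kcal/mol (median sizes); in eight pairs out of ten the difference changes by 0.6 kcal/mol at most; of 247 pairs with a lower member at M06-2X/def2-TZVP, that member is still the lower at ωB97M-V/def2-TZVP in 229, the other one in none, and the call is too close in 18; this pair is part of that count.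

For a pair of the class that was not counted, the difference at M06-2X/def2-TZVP serves as the estimate at ωB97M-V/def2-TZVP, to within 0.6 kcal/mol eight times out of ten; the lower member stays the lower in 229 of 247 pairs that can be ranked; the 0.3 kcal/mol of a difference compares with 2.4 kcal/mol for a reaction energy on its own: at least double; agreement between the two settings is counted; the accuracy of either level is a separate matter.

For this pair the rule is off by 0.6 kcal/mol, a miss within the 0.6 kcal/mol that covers eight pairs in ten; the ranking is the same both times: the pentafluorophenyl member lies lower at M06-2X/def2-TZVP and at ωB97M-V/def2-TZVP.

How often such an estimate holds was counted on some computed cases of the class; for further cases it may hold less often.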